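The question is how `[S-][N+]#Cc1ccccc1` and `C#CB(OC)OC` combine into a five-membered ring, and what the calculation says about the two ways of pairing their ends.

Two new bonds have to be made, and nothing has to break outright. The molecule `c1ccc([C:3]#[N+:5][S-:4])cc1` offers C3, which bears the phenyl group, and S4, with N5 between them; S4 carries the formal negative charge and N5 the formal positive one. The molecule `COB(OC)[C:6]#[CH:7]` offers C6, which bears the boron atom with its two methoxy groups, and C7, which bears hydrogen. Each of C3 and S4 has to find one of these carbon atoms, and that can happen in two ways.

On the substituted carbon at carbon path, drawn as `c1ccc([C:3]#[N+:5][S-:4])cc1.COB(OC)[C:6]#[CH:7]>>COB(OC)[c:6]1[c:3](-c2ccccc2)[n:5][s:4][cH:7]1`, C3-C6 forms and S4-C7 forms. On the substituted carbon at sulfur path, drawn as `c1ccc([C:3]#[N+:5][S-:4])cc1.COB(OC)[C:6]#[CH:7]>>COB(OC)[c:6]1[s:4][n:5][c:3](-c2ccccc2)[cH:7]1`, C3-C7 forms and S4-C6 forms. In each reaction C3-N5 and C6-C7, both drawn as triple bonds, end up as bonds of the new ring. The phenyl group stays on C3 in each product, and N5 stays between C3 and S4. The two products are isomers: the boron group stands on the ring carbon next to C3 in one and on the ring carbon next to S4 in the other.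

Three things are open. How long are the new bonds at each transition state? What barrier does each path have from the same separated molecules? And what distinguishes the two transition states?

As for the electronic description, bond orders are Wiberg bond orders in the IAO basis and charges are IAO charges, at B3LYP-D3(BJ)/def2-SVP.

Take the substituted carbon at carbon path, which pairs C3 with C6 and S4 with C7. The optimised saddle point has 2.37 Å for C3-C6 and 2.54 Å for S4-C7 at the transition state of the substituted carbon at carbon path. The rival path pairs C3 with C7 and S4 with C6. Its saddle point has 2.20 Å for C3-C7 and 2.92 Å for S4-C6 at the transition state of the substituted carbon at sulfur path.

The barriers can now be set side by side. The level is ωB97M-V/def2-TZVP//B3LYP-D3(BJ)/def2-SVP in the gas phase, the energies are given in electronic energy and a barrier is counted from the separated molecules, unless something else is named. From the substituted carbon at carbon path to the substituted carbon at sulfur path the barrier in electronic energy above the separated molecules at ωB97M-V/def2-TZVP//B3LYP-D3(BJ)/def2-SVP in the gas phase goes up by 1.3 kcal/mol, from 5.7 kcal/mol to 7.0 kcal/mol. With those two barriers in place, the substituted carbon at carbon path is favoured over the substituted carbon at sulfur path, of the paths computed.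

What distinguishes the two transition states? To begin with, where does each stand along its path? In the calculation, the transition state is early in both paths.

Next come the charges on the reacting atoms. For the two atoms of the molecule that bears the phenyl group, the two paths are about the same in the charge on C3 and the charge on S4, all at the transition state. And C6 and C7, which exchange their bonding partners between the paths? One saddle point carries C6 with a charge of -0.21 e at the transition state of the substituted carbon at carbon path and C7 with a charge of -0.18 e. The other carries C6 with a charge of -0.12 e at the transition state of the substituted carbon at sulfur path and C7 with a charge of -0.23 e.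

How do the two isomeric products stand against the starting molecules? Computed for the complete reactions, the reaction energy in electronic energy between the separate, relaxed molecules of the two sides at ωB97M-V/def2-TZVP//B3LYP-D3(BJ)/def2-SVP in the gas phase on the substituted carbon at carbon path, -82.8 kcal/mol, and that on the substituted carbon at sulfur path, -83.6 kcal/mol, are about the same.

For the method that supplied the geometries, the barrier in electronic energy above the separated molecules at B3LYP-D3(BJ)/def2-SVP in the gas phase on the substituted carbon at carbon path, 1.9 kcal/mol, and that on the substituted carbon at sulfur path, 2.0 kcal/mol, are about the same.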